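A: The opening thought on `O=C([C@@H]1C[C@@H:1]2[N:5]=[N:7][C@H:2]1[CH:6]=[N:4]2)C(F)(F)F>>O=C([C@@H]1C[CH:1]=[N:4][CH:6]=[CH:2]1)C(F)(F)F.[N:7]#[N:5]` went to the azo bridge. The forecaster pictured that unit leaving as dinitrogen and the rest closing up into a conjugated ring.

B: Read me the drawing before we go on.

A: C1 is bonded to N5 and N4, C2 is bonded to N7 and C6, and C6 is double-bonded to N4. C2-N7 and N5-C1 both break. The trifluoroacetyl group stands on the saturated ring carbon beside C2, and a methylene links that carbon to C1. The step drawn here, read from left to right, is a retro-Diels-Alder loss of dinitrogen from the bicyclic adduct of an azine and an alkene.

B: What should losing dinitrogen do to the energy?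

A: The forecaster reasoned that a very stable small molecule and a conjugated ring would make the step strongly downhill. It concluded that the transition state should come early. It thought the barrier would follow from that downhill character.

B: Does the trifluoroacetyl group change that picture?

A: The forecaster judged that the group would act inductively only, and that its effect on the barrier would be minor.

B: Which of the two bonds was meant to stretch further?

A: The forecaster expected C2-N7 to be the longer one at the saddle point, since the C6-N4 unit would stabilise its partial cleavage by delocalization. It expected N5-C1 to stretch somewhat less, because N4 would offer less such help at C1.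

B: What do the optimised structures show for C2-N7?

A: The calculation has C2-N7 measuring 1.51 Å at the reactant end of the path and C2-N7 measuring 1.87 Å at the transition state. The forecast of 2.15 Å for C2-N7 is 0.28 Å longer than the calculated value.

B: And the bond from N5 to C1?

A: The optimised geometries carry N5-C1 measuring 1.51 Å at the reactant end of the path and N5-C1 measuring 1.78 Å at the transition state. The forecast of 2.00 Å for N5-C1 is 0.22 Å longer than the calculated value. C2-N7 at the transition state, 1.87 Å, is longer than N5-C1, 1.78 Å.

B: How high is the saddle point?

A: Unless something else is named, an energy here is an electronic energy at ωB97M-V/def2-TZVP on geometries from B3LYP-D3(BJ)/def2-SVP in the gas phase and a barrier is counted from the minimum at the reactant end of the path. Keeping the structures of the saddle point and of the minima on both sides as B3LYP-D3(BJ)/def2-SVP gave them, the barrier in electronic energy above the minimum at the reactant end of the path in the gas phase is 7.4 kcal/mol at B3LYP-D3(BJ)/def2-SVP, 6.2 kcal/mol at B3LYP-D3(BJ)/def2-TZVP, 10.9 kcal/mol at PBE0-D3(BJ)/def2-SVP, 11.2 kcal/mol at ωB97X-D/6-311+G(d,p) and 10.8 kcal/mol at ωB97M-V/def2-TZVP. The blind forecast of 18.0 kcal/mol for the barrier in electronic energy above the minimum at the reactant end of the path at ωB97M-V/def2-TZVP//B3LYP-D3(BJ)/def2-SVP in the gas phase lies 7.2 kcal/mol over the calculated value.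

B: And the whole step?

A: The calculation arrives at a reaction energy of -37.0 kcal/mol in electronic energy between the minima at the two ends of the path at ωB97M-V/def2-TZVP//B3LYP-D3(BJ)/def2-SVP in the gas phase.

B: How does the bonding look at the saddle point?

A: Bond orders are Wiberg bond orders in the IAO basis and charges are IAO charges, at B3LYP-D3(BJ)/def2-SVP. The two breaking bonds stand at a C2-N7 bond order of 0.56 at the transition state and an N5-C1 bond order of 0.60. The departing nitrogen pair shows an N7-N5 bond order of 2.34. Around the ring the calculation has a C2-C6 bond order of 1.26, a C1-N4 bond order of 1.26 and an N4-C6 bond order of 1.58.

B: What happens to the charges on the four atoms that lose their bonds?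

A: Along the path one finds a charge of -0.08 e on C2 at the reactant end of the path and a charge of -0.12 e on C2 at the transition state. For the next atom there are a charge of -0.10 e on N7 at the reactant end of the path and a charge of -0.06 e on N7 at the transition state. The nitrogen partner has a charge of -0.10 e on N5 at the reactant end of the path and a charge of -0.05 e on N5 at the transition state. The remaining carbon has a charge of 0.05 e on C1 at the reactant end of the path and a charge of 0.06 e on C1 at the transition state.

B: How far along is the step at its saddle point, then?

A: The path runs in one stage. C2-N7 has made 41% of its change in bond order at the transition state, and N5-C1 has made 35% of its change in bond order. The two breaking bonds have made 38% of their change in bond order on average, with a synchronicity of 0.93 at the transition state. The blind forecast that the transition state would be early holds: this is an early transition state.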